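The nitrile oxide `Cl[C:2]#[N+:1][O-:3]` has a chlorine on C2. C2 is joined to N1, which bears the formal positive charge, and N1 is joined to the terminal oxygen O3, which bears the formal negative charge. The alkene `CO/[CH:6]=[CH:8]\C` has a methoxy group on C6 and a methyl group on C8, drawn cis to each other, and each of these two carbons keeps one hydrogen. The dipole offers two different ends, C2 and O3, and the alkene offers two different carbons, C6 and C8. Two pairings result. One pairing, the methoxy-bearing carbon at oxygen path, forms C2-C8 and O3-C6, as in `Cl[C:2]#[N+:1][O-:3].CO/[CH:6]=[CH:8]\C>>CO[C@@H:6]1[O:3][N:1]=[C:2](Cl)[C@@H:8]1C`. The other pairing, the methoxy-bearing carbon at carbon path, forms C2-C6 and O3-C8, as in `Cl[C:2]#[N+:1][O-:3].CO/[CH:6]=[CH:8]\C>>CO[C@H:6]1[C:2](Cl)=[N:1][O:3][C@H:8]1C`. On both paths the bond joining C6 and C8 drops to a single bond, and C2-N1 drops to a double bond. Each product ring has five atoms. In `CO[C@@H:6]1[O:3][N:1]=[C:2](Cl)[C@@H:8]1C` the methoxy-bearing C6 is bonded to O3 and the methyl-bearing C8 to C2. In `CO[C@H:6]1[C:2](Cl)=[N:1][O:3][C@H:8]1C` C6 is bonded to C2 and C8 to O3. The chlorine stays on C2 in both rings, and the two rings are constitutional isomers.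

From these structures the forecaster reasoned that the chlorine would pull electron density out of the dipole and leave C2 as its electrophilic end, with O3 as its nucleophilic end. It reasoned that the methoxy oxygen would donate its lone pair into the double bond and make C8 the nucleophilic site. The best match of ends should then be C2 with C8 and O3 with C6. The forecaster argued that the rival pairing would set the polarities against each other. The forecaster expected that the methoxy-bearing carbon at oxygen path would have the lower barrier and that the gap between the two barriers would be clear.

In all that comes next, energies are given in electronic energy at ωB97M-V/def2-TZVP//B3LYP-D3(BJ)/def2-SVP in the gas phase, unless something else is named, and a barrier is counted from the separated molecules. The blind forecast that the methoxy-bearing carbon at oxygen path would have the lower barrier holds: the barrier in electronic energy above the separated molecules at ωB97M-V/def2-TZVP//B3LYP-D3(BJ)/def2-SVP in the gas phase on the methoxy-bearing carbon at carbon path, 12.2 kcal/mol, is higher than that on the methoxy-bearing carbon at oxygen path, 6.8 kcal/mol. As for the size of the gap, the blind forecast of 4.0 kcal/mol for the gap by which the methoxy-bearing carbon at oxygen path would lie below the other, both barriers taken in electronic energy above the separated molecules at ωB97M-V/def2-TZVP//B3LYP-D3(BJ)/def2-SVP in the gas phase, came out 1.4 kcal/mol too small, which counts as a hit. The methoxy-bearing carbon at oxygen path is favoured over the methoxy-bearing carbon at carbon path, of the paths computed: the barrier in electronic energy above the separated molecules at ωB97M-V/def2-TZVP//B3LYP-D3(BJ)/def2-SVP in the gas phase of the methoxy-bearing carbon at carbon path lies 5.4 kcal/mol above that of the methoxy-bearing carbon at oxygen path. Beside these stands a second pair of barriers: the barrier in electronic energy above the separated molecules at B3LYP-D3(BJ)/def2-SVP in the gas phase on the methoxy-bearing carbon at oxygen path, 0.5 kcal/mol, is lower than that on the methoxy-bearing carbon at carbon path, 6.0 kcal/mol. For the products, the reaction energy in electronic energy between the separate, relaxed molecules of the two sides at ωB97M-V/def2-TZVP//B3LYP-D3(BJ)/def2-SVP in the gas phase on the methoxy-bearing carbon at oxygen path, -66.7 kcal/mol, is lower than that on the methoxy-bearing carbon at carbon path, -58.7 kcal/mol.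

What do the two transition states look like? Both contain a ring of five reacting atoms. For the description of these structures, by bond order is meant the Wiberg bond order in the IAO basis, by charge the IAO charge, at B3LYP-D3(BJ)/def2-SVP. The transition state is early in both paths. The two forming bonds of each path come next. C2-C8 stands at 23% of its change in bond order at the transition state of the methoxy-bearing carbon at oxygen path, and O3-C6 stands at 13% of its change in bond order. On the other path, C2-C6 stands at 24% of its change in bond order at the transition state of the methoxy-bearing carbon at carbon path, and O3-C8 stands at 22% of its change in bond order.

What do the reacting atoms carry at these two structures? Among the alkene carbons, the calculation has a charge of -0.18 e on C8 at the transition state of the methoxy-bearing carbon at oxygen path and a charge of 0.08 e on C6. At the same two atoms the other path shows a charge of -0.12 e on C8 at the transition state of the methoxy-bearing carbon at carbon path and a charge of 0.05 e on C6. At the dipole carbon, the charge on C2 at the transition state of the methoxy-bearing carbon at carbon path, -0.11 e, is more negative than that at the transition state of the methoxy-bearing carbon at oxygen path, -0.07 e. At the dipole oxygen, the charge on O3 at the transition state of the methoxy-bearing carbon at oxygen path, -0.37 e, is more negative than that at the transition state of the methoxy-bearing carbon at carbon path, -0.30 e. Does the charge on O3 at the transition state go along with the barrier in this pair?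

In this pair the lower barrier in electronic energy above the separated molecules at ωB97M-V/def2-TZVP//B3LYP-D3(BJ)/def2-SVP in the gas phase goes with the more negative charge on O3 at the transition state.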